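We begin with the ring of atoms in which the bonds change, and the step goes on the board straight away: `C/[CH:1]=[CH:6]/[CH2:8][O:4]/[CH:3]=[CH:7]\c1ccc([N+](=O)[O-])cc1>>C[C@H:1]([CH:6]=[CH2:8])[C@@H:7](c1ccc([N+](=O)[O-])cc1)[CH:3]=[O:4]`.

Let us walk along the reactant. C1 carries the methyl group and is double-bonded to C6; C6 is joined to C8, C8 to O4 and O4 to C3; C3 is double-bonded to C7, which carries the nitrophenyl group. The two ends of this chain of six atoms are C1 and C7. Comparing the two sides of the drawing, C7-C1 forms and O4-C8 breaks. C3-O4 rises to a double bond, and so does C8-C6. C7-C3 drops to a single bond, and so does C6-C1. At the saddle point the reacting atoms form a ring of six atoms, and its shape is a chair. The step drawn here, read from left to right, is a Claisen-type [3,3]-sigmatropic rearrangement of an allyl vinyl or allyl aryl ether, sulfide or amine.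

The saddle point and the minima on both sides are optimised at B3LYP-D3(BJ)/def2-SVP, and each of the other levels we shall name is a single point on those geometries. What is open? How high is the barrier for this reorganisation, how far does that number differ from level to level for this one saddle point, and what does each level make of the reaction energy? The setting, unless another is named: electronic energy, B3LYP-D3(BJ)/def2-SVP, the gas phase, with a barrier measured from the reactant at its lowest located minimum.

We take the shifts in turn, beginning with the two levels that differ from the geometry's own in basis set alone. Set against B3LYP-D3(BJ)/def2-SVP, B3LYP-D3(BJ)/6-31G(d)//B3LYP-D3(BJ)/def2-SVP lowers the barrier, counted from the reactant at its lowest located minimum, by 1.5 kcal/mol; both barriers are in electronic energy in the gas phase. Now the second of those basis sets. Set against B3LYP-D3(BJ)/def2-SVP, B3LYP-D3(BJ)/def2-TZVP//B3LYP-D3(BJ)/def2-SVP moves the barrier, counted from the reactant at its lowest located minimum, by 0.9 kcal/mol: the two values count as about the same; both barriers are in electronic energy in the gas phase. The next level changes functional and basis set at once. Set against B3LYP-D3(BJ)/def2-SVP, M06-2X/6-311+G(d,p)//B3LYP-D3(BJ)/def2-SVP raises the barrier, counted from the reactant at its lowest located minimum, by 6.3 kcal/mol; both barriers are in electronic energy in the gas phase. We keep that basis set and change the functional again. Set against B3LYP-D3(BJ)/def2-SVP, ωB97X-D/6-311+G(d,p)//B3LYP-D3(BJ)/def2-SVP raises the barrier, counted from the reactant at its lowest located minimum, by 4.9 kcal/mol; both barriers are in electronic energy in the gas phase. One level remains, with that same functional and the basis set of the geometry's own level. Set against B3LYP-D3(BJ)/def2-SVP, ωB97X-D/def2-SVP//B3LYP-D3(BJ)/def2-SVP raises the barrier, counted from the reactant at its lowest located minimum, by 7.3 kcal/mol; both barriers are in electronic energy in the gas phase.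

With the shifts on the board, we write the barriers themselves beside them: on the geometries optimised at B3LYP-D3(BJ)/def2-SVP, the saddle point's and those of the minima on both sides, the barrier in electronic energy above the reactant at its lowest located minimum in the gas phase comes to 24.1 kcal/mol at B3LYP-D3(BJ)/def2-SVP, 22.6 kcal/mol at B3LYP-D3(BJ)/6-31G(d), 23.2 kcal/mol at B3LYP-D3(BJ)/def2-TZVP, 30.4 kcal/mol at M06-2X/6-311+G(d,p), 29.0 kcal/mol at ωB97X-D/6-311+G(d,p) and 31.4 kcal/mol at ωB97X-D/def2-SVP.

Now we turn to the two ends of the path, the reactant and the product, and go through the levels in the same order. We begin at the geometry's own level with a -7.8 kcal/mol reaction energy at B3LYP-D3(BJ)/def2-SVP in the gas phase, in electronic energy, between the reactant and the product, each at its lowest located minimum. The two levels that differ from it in basis set give a -8.6 kcal/mol reaction energy at B3LYP-D3(BJ)/6-31G(d)//B3LYP-D3(BJ)/def2-SVP in the gas phase, in electronic energy, between the reactant and the product, each at its lowest located minimum and a -7.9 kcal/mol reaction energy at B3LYP-D3(BJ)/def2-TZVP//B3LYP-D3(BJ)/def2-SVP in the gas phase, in electronic energy, between the reactant and the product, each at its lowest located minimum. With the change of functional we write down a -10.6 kcal/mol reaction energy at M06-2X/6-311+G(d,p)//B3LYP-D3(BJ)/def2-SVP in the gas phase, in electronic energy, between the reactant and the product, each at its lowest located minimum. The two remaining levels give a -12.8 kcal/mol reaction energy at ωB97X-D/6-311+G(d,p)//B3LYP-D3(BJ)/def2-SVP in the gas phase, in electronic energy, between the reactant and the product, each at its lowest located minimum and a -11.3 kcal/mol reaction energy at ωB97X-D/def2-SVP//B3LYP-D3(BJ)/def2-SVP in the gas phase, in electronic energy, between the reactant and the product, each at its lowest located minimum.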